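Notes to self: one diene, one dienophile, four paths. The diene `CC/[CH:9]=[CH:3]/[C:4](C)=[CH2:6]` has an ethyl group on its terminal carbon C9 and a methyl group on the inner carbon C4, and its other terminal carbon, C6, is a bare methylene end. The dienophile `O=[N+]([O-])[CH:8]=[CH2:5]` has a nitro group on C8, and C5 is a bare methylene end. So each molecule has one substituted end and one unsubstituted end, and that gives two ways of joining them.

Drawn out for path 1, the reaction is `CC/[CH:9]=[CH:3]/[C:4](C)=[CH2:6].O=[N+]([O-])[CH:8]=[CH2:5]>>CC[C@@H:9]1[CH:3]=[C:4](C)[CH2:6][CH2:5][C@@H:8]1[N+](=O)[O-]`. Paths 1 and 2 join the ends this way: the new bonds C6-C5 and C9-C8 form, and the carbon with the ethyl group ends up bonded to the carbon with the nitro group. Paths 3 and 4 join them the other way: the new bonds C6-C8 and C9-C5 form, and C5 then stands between the carbon with the ethyl group and the carbon with the nitro group. In each product a ring of six atoms is drawn, C4-C3 rises to a double bond, and C6-C4, C3-C9 and C8-C5 each drop to a single bond.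

The products are `CC[C@@H:9]1[CH:3]=[C:4](C)[CH2:6][CH2:5][C@@H:8]1[N+](=O)[O-]` for path 1, `CC[C@@H:9]1[CH:3]=[C:4](C)[CH2:6][CH2:5][C@H:8]1[N+](=O)[O-]` for path 2, `CC[C@H:9]1[CH:3]=[C:4](C)[CH2:6][C@@H:8]([N+](=O)[O-])[CH2:5]1` for path 3 and `CC[C@H:9]1[CH:3]=[C:4](C)[CH2:6][C@H:8]([N+](=O)[O-])[CH2:5]1` for path 4. Each pair shares one connectivity and differs in the configuration at C8. That difference comes with a name: by the nitro group, path 1 and path 3 are endo, path 2 and path 4 exo. On all four paths the reacting atoms form a ring of six atoms at the transition state.

What would one guess from the drawings alone? The forecaster reasoned that both alkyl groups would push electron density to C6. It reasoned that the nitro group on C8 would leave C5 as the most electrophilic site. The first bond should then form between C6 and C5, the pairing of paths 1 and 2. Paths 3 and 4 should mismatch the polarities. The forecaster judged that endo would stay below exo within each pair. The forecaster expected that the barriers would rise from path 1 through path 2 and path 3 to path 4.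

Unless something else is named, barriers are counted from the separated molecules and given in electronic energy, in the gas phase, at ωB97M-V/def2-TZVP//B3LYP-D3(BJ)/def2-SVP. The blind forecast that the barriers would rise in the order path 1, path 2, path 3 and path 4 holds as far as the calculation tells them apart: in rising order of the barrier in electronic energy above the separated molecules at ωB97M-V/def2-TZVP//B3LYP-D3(BJ)/def2-SVP in the gas phase: path 1, 12.6 kcal/mol, and path 2, 13.0 kcal/mol, about the same; path 3, 14.7 kcal/mol; path 4, 16.0 kcal/mol.

Now the pair of paths 1 and 2. The barrier in electronic energy above the separated molecules at ωB97M-V/def2-TZVP//B3LYP-D3(BJ)/def2-SVP in the gas phase of path 2 and that of path 1 lie 0.4 kcal/mol apart, which counts as about the same. Path 1 and path 2 lie too close to name a winner. Moving to the other pairing, the barrier in electronic energy above the separated molecules at ωB97M-V/def2-TZVP//B3LYP-D3(BJ)/def2-SVP in the gas phase of path 3 lies 2.1 kcal/mol above that of path 1. Against path 4, the barrier in electronic energy above the separated molecules at ωB97M-V/def2-TZVP//B3LYP-D3(BJ)/def2-SVP in the gas phase of path 1 lies 3.4 kcal/mol below that of path 4.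

Next, the transition states themselves. The bond orders are of Wiberg's kind, in the IAO basis and the charges are IAO charges, at B3LYP-D3(BJ)/def2-SVP. The transition state is early in all four paths. Going through the paths, the two forming bonds have made 31% of their change in bond order on average at the transition state of path 1, and the two forming bonds have made 32% of their change in bond order on average at the transition state of path 2. For the other pairing, the two forming bonds have made 33% of their change in bond order on average at the transition state of path 3, and the two forming bonds have made 34% of their change in bond order on average at the transition state of path 4.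

Now the two forming bonds of paths 1 and 2, taken one against the other: at the transition state of path 1, C6-C5 is further along than C9-C8, and C6-C5 is further along than C9-C8 at the transition state of path 2. For all four paths, the measure to look at is synchronicity. In rising order of the synchronicity at the transition state: path 1, 0.52; path 2, 0.58; path 3, 0.78, and path 4, 0.82, about the same.

Then the charges on the two dienophile carbons, C5 and then C8, path by path. Path 1 has a charge of -0.24 e on C5 at the transition state of path 1 and a charge of -0.14 e on C8. Path 2 has a charge of -0.24 e on C5 at the transition state of path 2 and a charge of -0.14 e on C8. Path 3 has a charge of -0.27 e on C5 at the transition state of path 3 and a charge of -0.11 e on C8. Path 4 has a charge of -0.26 e on C5 at the transition state of path 4 and a charge of -0.12 e on C8.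

The products drawn above stand at the end of the paths. Path 1 comes to a reaction energy on path 1 of -49.1 kcal/mol in electronic energy between the separate, relaxed molecules of the two sides at ωB97M-V/def2-TZVP//B3LYP-D3(BJ)/def2-SVP in the gas phase. Path 2 comes to a reaction energy on path 2 of -51.3 kcal/mol in electronic energy between the separate, relaxed molecules of the two sides at ωB97M-V/def2-TZVP//B3LYP-D3(BJ)/def2-SVP in the gas phase. Path 3 comes to a reaction energy on path 3 of -50.7 kcal/mol in electronic energy between the separate, relaxed molecules of the two sides at ωB97M-V/def2-TZVP//B3LYP-D3(BJ)/def2-SVP in the gas phase. Path 4 comes to a reaction energy on path 4 of -50.1 kcal/mol in electronic energy between the separate, relaxed molecules of the two sides at ωB97M-V/def2-TZVP//B3LYP-D3(BJ)/def2-SVP in the gas phase.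

Last, for reference, the barriers at the level used for the geometries. Path 1 has a barrier on path 1 of 3.8 kcal/mol in electronic energy above the separated molecules at B3LYP-D3(BJ)/def2-SVP in the gas phase. Path 2 has a barrier on path 2 of 4.5 kcal/mol in electronic energy above the separated molecules at B3LYP-D3(BJ)/def2-SVP in the gas phase. Path 3 has a barrier on path 3 of 7.0 kcal/mol in electronic energy above the separated molecules at B3LYP-D3(BJ)/def2-SVP in the gas phase. Path 4 has a barrier on path 4 of 8.9 kcal/mol in electronic energy above the separated molecules at B3LYP-D3(BJ)/def2-SVP in the gas phase.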